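`COC(=O)[CH:7]=[N+:5]=[N-:6].CC(C)[C:2]#[C:8]C`

I look at the reacting atoms. C7 carries one hydrogen and the ester group, and it is bonded to N5, which is bonded to the terminal N6. On the alkyne, C2 carries the isopropyl group and C8 carries the methyl group. I write the step out: `COC(=O)[CH:7]=[N+:5]=[N-:6].CC(C)[C:2]#[C:8]C>>COC(=O)[C@H:7]1[N:5]=[N:6][C:8](C)=[C:2]1C(C)C`. As drawn, from left to right, this step is a 1,3-dipolar cycloaddition of a diazo compound to an alkyne. Two bonds form, C7-C2 and N6-C8. C7-N5 drops to a single bond, and C2-C8 drops to a double bond. The product is a five-membered ring.

How high should the climb be? The forecaster reasoned that the ester group would help the interaction with the dialkyl alkyne. The forecaster judged that the isopropyl group near C7 would cost some energy at the transition state. It assumed that an internal alkyne would be less reactive than a terminal one. The barrier should then sit above that of a simple diazo compound with acetylene. And the energy of the whole step? The forecaster argued that two strong new bonds would replace weaker pi bonding, so the step should release energy. It expected substitution on both partners and the lost conjugation of the ester to temper that release.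

Now I commit to numbers. The setting, unless another is named: electronic energy, ωB97M-V/def2-TZVP//B3LYP-D3(BJ)/def2-SVP, the gas phase, with a barrier measured from the separated molecules. I start from a barrier that comes to 21.0 kcal/mol above the separated molecules, in electronic energy at ωB97M-V/def2-TZVP//B3LYP-D3(BJ)/def2-SVP in the gas phase. The blind forecast of 24.0 kcal/mol for the barrier in electronic energy above the separated molecules at ωB97M-V/def2-TZVP//B3LYP-D3(BJ)/def2-SVP in the gas phase turned out 3.0 kcal/mol too high.

I go through the kinds of energy one at a time. Zero-point energy is next, and I write down a barrier that comes to 21.9 kcal/mol above the separated molecules, in electronic energy with zero-point energy at ωB97M-V/def2-TZVP//B3LYP-D3(BJ)/def2-SVP in the gas phase. The enthalpy of activation is the heat content of the transition state minus that of the reactants, with zero-point and thermal energy included. Enthalpy gives a barrier that comes to 21.5 kcal/mol above the separated molecules, in enthalpy at ωB97M-V/def2-TZVP//B3LYP-D3(BJ)/def2-SVP in the gas phase. Free energy comes after that, with a barrier that comes to 34.8 kcal/mol above the separated molecules, in free energy (harmonic, 1 atm) at ωB97M-V/def2-TZVP//B3LYP-D3(BJ)/def2-SVP in the gas phase. Low modes treated after Grimme give a barrier that comes to 35.7 kcal/mol above the separated molecules, in free energy (low modes after Grimme, 1 atm) at ωB97M-V/def2-TZVP//B3LYP-D3(BJ)/def2-SVP in the gas phase. The standard state is the last switch, and I note a barrier that comes to 32.9 kcal/mol above the separated molecules, in free energy (harmonic, 1 M) at ωB97M-V/def2-TZVP//B3LYP-D3(BJ)/def2-SVP in the gas phase and a barrier that comes to 33.8 kcal/mol above the separated molecules, in free energy (low modes after Grimme, 1 M) at ωB97M-V/def2-TZVP//B3LYP-D3(BJ)/def2-SVP in the gas phase.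

From where do I count? Everything up to here starts at the separated molecules. The other zero is the complex of the two partners. From that complex I count a barrier that comes to 26.9 kcal/mol above the complex of the two partners, in electronic energy at ωB97M-V/def2-TZVP//B3LYP-D3(BJ)/def2-SVP in the gas phase. The same zero in free energy carries a barrier that comes to 28.8 kcal/mol above the complex of the two partners, in free energy (harmonic, 1 M) at ωB97M-V/def2-TZVP//B3LYP-D3(BJ)/def2-SVP in the gas phase.

Where does the step lead? The path ends at a reaction energy that comes to -41.0 kcal/mol between the minima at the two ends of the path, in electronic energy at ωB97M-V/def2-TZVP//B3LYP-D3(BJ)/def2-SVP in the gas phase. I also note a reaction energy that comes to -35.6 kcal/mol between the minima at the two ends of the path, in electronic energy at B3LYP-D3(BJ)/def2-SVP in the gas phase. The two sides show a reaction energy that comes to -48.7 kcal/mol between the separate, relaxed molecules of the two sides, in electronic energy at ωB97M-V/def2-TZVP//B3LYP-D3(BJ)/def2-SVP in the gas phase. The blind forecast of -39.0 kcal/mol for the reaction energy in electronic energy between the separate, relaxed molecules of the two sides at ωB97M-V/def2-TZVP//B3LYP-D3(BJ)/def2-SVP in the gas phase turned out 9.7 kcal/mol too high.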